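`O=[C:1]=[C:6](Cl)Cl.CC[C:3]#[C:8][Si](C)(C)C`

On the drawn ketene, C6 carries two chlorine atoms and C1 carries the oxygen; on the drawn alkyne, C3 carries an ethyl group and C8 a trimethylsilyl group: `O=[C:1]=[C:6](Cl)Cl.CC[C:3]#[C:8][Si](C)(C)C>>CC[C:3]1=[C:8]([Si](C)(C)C)[C:6](Cl)(Cl)[C:1]1=O`.

As drawn, from left to right, this step is a [2+2] cycloaddition of a ketene with an alkyne to a cyclobutenone.

The left side holds two separate molecules. One is dichloroketene, with a double bond between C6 and C1 and a second double bond from C1 to oxygen. The other is an internal alkyne, with a triple bond between C3 and C8. The right side is one molecule, built on a four-membered ring of carbon atoms. Two bonds form: C6-C8 links the carbon bearing the two chlorines to the carbon bearing silicon, and C1-C3 links the carbon bearing oxygen to the carbon bearing the ethyl group. No bond breaks outright as drawn. C6-C1 drops to a single bond, and C3-C8 drops to a double bond. In the product, C1 is a ring carbonyl carbon between C6 and C3, and C6 has four single bonds, two of them to chlorine. The ethyl group and the trimethylsilyl group stand on the neighbouring ring carbons of the double bond.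

The comparison is of electronic energies in the gas phase; the geometries come from B3LYP-D3(BJ)/def2-SVP and stay the same at both levels; each reaction energy is taken between the separate, relaxed molecules of the two sides.

This step's reaction energy reads -55.1 kcal/mol at B3LYP-D3(BJ)/def2-SVP and -50.2 kcal/mol at ωB97M-V/def2-TZVP: a shift of +4.9 kcal/mol.

For this class (108 counted steps), the median shift is +2.4 kcal/mol and eight of ten fall between +0.3 kcal/mol and +3.7 kcal/mol; this step, one of those counted, lies over that span.

Given a further step of the class, its reaction energy at B3LYP-D3(BJ)/def2-SVP plus 2.4 kcal/mol stands for the one at ωB97M-V/def2-TZVP, allowing 2.1 kcal/mol (how far that span reaches from its median); the margin tells how well the one level can stand in for the other in this class, not how accurate either is; in this class the margin exceeds half of the median shift (2.1 kcal/mol against 2.4 kcal/mol): eight of ten counted steps shift the same way, by anything from +0.3 kcal/mol to +3.7 kcal/mol, so the rule gives the direction rather than the size.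

Applied to this step, the rule turns -55.1 kcal/mol into -52.7 kcal/mol (plus 2.4 kcal/mol), against -50.2 kcal/mol at ωB97M-V/def2-TZVP, 2.5 kcal/mol away, outside the margin; the rule aside, 4.9 kcal/mol separates the value at B3LYP-D3(BJ)/def2-SVP from the value at ωB97M-V/def2-TZVP.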